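`COc1cc[c:3](-[c:1]2[n:8][o:4][c:9](=O)[o:6]2)cc1>>COc1cc[c:3]([N:8]=[C:1]=[O:6])cc1.O=[C:9]=[O:4]`

`O=[c:9]1[o:4][n:8][c:1](-[c:3]2cccnc2)[o:6]1>>O=[C:9]=[O:4].c1cnc[c:3]([N:8]=[C:1]=[O:6])c1`

The two reactions shown share their class: either one, taken from left to right as drawn, is a loss of carbon dioxide from a dioxazolone to an isocyanate (the Lossen type).

One group is swapped between the two structures: the 4-methoxyphenyl member has a 4-methoxyphenyl ring on C1 where the 3-pyridyl member has a 3-pyridyl ring. On the left-hand side of each reaction stands a single molecule, this aromatic ring joined to a five-membered dioxazolone ring. Going round that ring, the atoms are C1, N8, O4, C9 and O6, and C9 also carries an oxygen outside the ring. On the right-hand side stand two molecules: the isocyanate, with the chain N8, C1, O6 on the aromatic ring, and carbon dioxide, made of C9, O4 and that outer oxygen. In both reactions C3-N8 forms, while C3-C1, N8-O4 and C9-O6 break. C1-O6 rises to a double bond, and so does O4-C9. C3 belongs to the swapped group, so the group sits directly on an atom whose bonds change, bound to C1 on the left and to N8 on the right. The part that differs lies further off: the methoxy group stands on the ring carbon opposite C3, and the pyridine nitrogen stands one ring carbon away from C3.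

Lower means further towards the negative; at 1.0 kcal/mol or less apart, two reaction energies are too close to call; reactants and products keep the structures optimised at B3LYP-D3(BJ)/def2-SVP, where their harmonic frequencies are computed as well; for both members the reaction energy is taken between the separate, relaxed molecules of the two sides, right-hand side less left-hand side; what is compared throughout is the reaction energy at B3LYP-D3(BJ)/def2-SVP in the gas phase; in the free energies the temperature is 298.15 K and each molecule is an ideal gas at 1 atm; two product molecules have more free motion than the one reactant had, and only the free energy counts that gain of entropy.

In electronic energy the 4-methoxyphenyl member shows a reaction energy of -38.9 kcal/mol, the 3-pyridyl member one of -42.1 kcal/mol: a difference of 3.2 kcal/mol, and the 3-pyridyl member lies lower.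

In free energy, -53.2 kcal/mol is computed as the reaction energy of the 4-methoxyphenyl member, -56.1 kcal/mol as that of the 3-pyridyl member; the 3-pyridyl member's reaction energy is the lower of the two, by 2.9 kcal/mol.

The difference, the 3-pyridyl member's reaction energy less the 4-methoxyphenyl member's, is what a formal exchange would cost or give: the 3-pyridyl member's reaction forwards together with the 4-methoxyphenyl member's backwards.

The 4-methoxyphenyl member's reaction energy shifts by -14.3 kcal/mol between electronic energy and free energy; the 3-pyridyl member's shifts by -14.0 kcal/mol; with its sign, the difference is -3.2 kcal/mol before and -2.9 kcal/mol after the change, 0.3 kcal/mol apart.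

From 190 reactions of this class 269 pairs were formed and counted: the median sizes are 14.1 kcal/mol for the shift of a reaction energy and 0.3 kcal/mol for the change of a difference; in eight pairs out of ten the change stays at 0.6 kcal/mol or less; 104 pairs can be ranked in electronic energy, and in free energy the ranking is unchanged in 93, reversed in none and lost, as too close, in 11; this pair was itself counted for the class.

On a further pair from this class, the difference in electronic energy serves as the estimate in free energy, to within 0.6 kcal/mol eight times out of ten; in 93 of the 104 ranked pairs the lower member stays the same; for a single reaction energy the median shift is 14.1 kcal/mol: at least twice a difference's 0.3 kcal/mol; whether the harmonic treatment is right in itself, these counts do not say.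

In this pair the difference changes by 0.3 kcal/mol, within the rule's 0.6 kcal/mol; in electronic energy as in free energy, the lower reaction energy belongs to the 3-pyridyl member.

How often such an estimate holds was counted on some computed cases of the class; for further cases it may hold less often.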